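Read off the drawing of `c1ccc([N-:6][N+:7]#[CH:2])cc1.COC[C:5]#[N:4]>>COC[c:5]1[n:6](-c2ccccc2)[n:7][cH:2][n:4]1`, a phenyl group sits on N6, a hydrogen on C2 and a methoxymethyl group on C5, while N4 and N7 carry no substituent. As drawn, from left to right, this step is a 1,3-dipolar cycloaddition of a nitrile imine to a nitrile. The nitrile imine is a chain of three atoms, N6, N7 and C2: N6 carries the formal negative charge, N7 the formal positive charge, and a triple bond joins N7 to C2. In the nitrile, a triple bond joins C5 to N4, and the methylene carbon on C5 bears the methoxy oxygen. The two ends of the chain are the atoms that meet the nitrile: C2 bonds to N4, and N6 bonds to C5. The new bonds C2-N4 and N6-C5 close a triazole ring of five atoms, three nitrogens and two carbons, and the formal charges are gone from the drawing. In that ring the phenyl-bearing N6 is now bound to C5, and C2, with its hydrogen, is now bound to N4; neither triple bond remains. On geometries from B3LYP-D3(BJ)/def2-SVP throughout: electronic energies in the gas phase, with barriers from the separated molecules. At B3LYP-D3(BJ)/def2-SVP this step's barrier is 3.1 kcal/mol, at ωB97M-V/def2-TZVP 6.3 kcal/mol: a move by +3.2 kcal/mol. Among the 39 steps of its class computed alike the median move is +3.8 kcal/mol; between +2.6 kcal/mol and +4.9 kcal/mol lie eight of ten: this step lies inside that span. Take the barrier at B3LYP-D3(BJ)/def2-SVP of a next step computed alike and add the median of its class; the barrier at ωB97M-V/def2-TZVP should lie within 1.2 kcal/mol of that: eight of ten or more of the counted steps lay inside. For this step the sum of 3.1 kcal/mol and the median is 6.9 kcal/mol; the barrier at ωB97M-V/def2-TZVP is 6.3 kcal/mol, 0.6 kcal/mol away, within the allowance; without the median the distance is 3.2 kcal/mol. This step belongs to the 39 steps counted.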